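`COc1cccc([C:3]2=[CH:5][CH2:9][S:8][CH:2]=[CH:4]2)c1`

The bond that has to break is S8-C9, and no new link between separate atoms has to be made: `COc1cccc([C:3]2=[CH:5][CH2:9][S:8][CH:2]=[CH:4]2)c1>>COc1cccc(/[C:3]([CH:5]=[CH2:9])=[CH:4]/[CH:2]=[S:8])c1`. The step drawn here, read from left to right, is a six-electron ring opening of a 2H-thiopyran, in which the bond from sulfur to the saturated ring carbon breaks, to an open-chain thiocarbonyl compound with a cis middle double bond. The reactant has a six-membered ring of C3, C5, C9, S8, C2 and C4, with sulfur as its one heteroatom. C9 is a methylene group lying between S8 and C5. C2 and C4 each bear one hydrogen and share a ring double bond. C5 also bears one hydrogen and is double-bonded to C3, and C3 carries the aryl substituent, a phenyl ring with a methoxy group meta to the point of attachment. In the open chain, S8-C2 rises to a double bond, leaving S8 as a terminal thiocarbonyl sulfur on C2. C9-C5 rises to a double bond, leaving C9 as a terminal methylene group. C3-C4 rises to a double bond as well. C5-C3 drops to a single bond, as does C4-C2, so C3 now bears a vinyl group beside its aryl ring. On geometries from B3LYP-D3(BJ)/def2-SVP throughout: electronic energies in the gas phase, with barriers from the reactant at its lowest located minimum. +8.2 kcal/mol: by so much this step's barrier moves from B3LYP-D3(BJ)/def2-SVP, 22.5 kcal/mol, to ωB97M-V/def2-TZVP, 30.7 kcal/mol. The median move among 290 steps of its class computed alike is +8.0 kcal/mol; eight of ten moves range from +7.2 kcal/mol to +8.5 kcal/mol: this step lies inside that span. On a next step computed alike the B3LYP-D3(BJ)/def2-SVP barrier and the class's median together estimate the barrier that ωB97M-V/def2-TZVP would give, allowance 0.8 kcal/mol: the sum lay that near in eight of ten or more of the steps counted. With nothing added this step's barriers at B3LYP-D3(BJ)/def2-SVP and at ωB97M-V/def2-TZVP lie 8.2 kcal/mol apart; the sum with the median is 30.5 kcal/mol, 0.2 kcal/mol the distance left: within the allowance. The 290 steps counted include this step.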